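Reactant end of the path: two separate molecules, an azide and a terminal alkyne, with no bond between them yet. The step as drawn: `N#CC[N:6]=[N+:1]=[N-:7].O=[N+]([O-])c1cccc([C:5]#[CH:8])c1>>N#CC[n:6]1[n:1][n:7][c:5](-c2cccc([N+](=O)[O-])c2)[cH:8]1`.

Reading the left side. The azide is a chain of three nitrogens, N6, N1 and N7. N1 in the middle carries the formal plus charge, and N7 at the open end carries the formal minus charge. N6 is the nitrogen bonded to the methylene carbon, and that methylene carbon bears the cyano group. In the alkyne, C8 is the terminal carbon with its hydrogen, and C5 is the carbon bonded to the benzene ring, which has a nitro group meta to that position. C8-C5 is drawn as a triple bond, N1-N7 as a double bond.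

Reading the right side. The product has a five-membered ring made of three nitrogens and two carbons, with the cyano-bearing methylene on one ring nitrogen and the nitrophenyl group on a ring carbon. Two bonds form as drawn: N6-C8 forms, joining N6 to the terminal alkyne carbon, and N7-C5 forms, joining N7 to the carbon that holds the benzene ring.

The step drawn here, read from left to right, is a 1,3-dipolar cycloaddition of an azide to an alkyne.

Energies and bond orders come in from here on. Unless something else is named, an energy here is an electronic energy at B3LYP-D3(BJ)/def2-SVP in the gas phase and a barrier is counted from the complex of the two partners. Bond orders are Wiberg bond orders in the IAO basis.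

The atoms to watch are N6 and C8 in one pair, N7 and C5 in the other: the point at 1% of the stretch of the path in which the bonds change has an electronic energy at B3LYP-D3(BJ)/def2-SVP in the gas phase of 14.3 kcal/mol above the complex of the two partners, with 2.45 Å for N6-C8 (bond order 0.08), 2.59 Å for N7-C5 (0.06).

Where does the transition state lie? 29% of the stretch of the path in which the bonds change lies before the transition state.

How high is it? The calculation gives a barrier that comes to 20.3 kcal/mol above the complex of the two partners, in electronic energy at B3LYP-D3(BJ)/def2-SVP in the gas phase. Beside it stands a barrier that comes to 24.1 kcal/mol above the complex of the two partners, in electronic energy at ωB97M-V/def2-TZVP//B3LYP-D3(BJ)/def2-SVP in the gas phase.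

Is this transition state early or late? Early or late is judged here by the bond orders: on average the two forming bonds have come 21% of their way at the transition state (early under 40%, late over 60%), which makes it early; the place on the way, in per cent of the stretch, is a second measure.

The path has a single stage.

Back to N6-C8 and N7-C5 once more: the point at 96% of the stretch of the path in which the bonds change has an electronic energy at B3LYP-D3(BJ)/def2-SVP in the gas phase of 48.2 kcal/mol below the complex of the two partners, with 1.44 Å for N6-C8 (bond order 1.17), 1.46 Å for N7-C5 (1.19).

From the point at 96% of that stretch the energy has 20.9 kcal/mol yet to fall to the minimum at the product end of the path. For the step as drawn, the calculation has a reaction energy of -69.1 kcal/mol between the minima at the two ends of the path, in electronic energy at B3LYP-D3(BJ)/def2-SVP in the gas phase.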